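`COc1cccc(/[N:9]=[CH:2]/[CH:4]=[CH:1]\[CH3:5])c1`

A: N9 carries an aryl ring with a methoxy group, C2 beside it is the imine carbon, and the chain from C2 runs through C4 and C1 to the methyl carbon C5: `COc1cccc(/[N:9]=[CH:2]/[CH:4]=[CH:1]\[CH3:5])c1>>COc1cccc([NH:9]/[CH:2]=[CH:4]\[CH:1]=[CH2:5])c1`.

B: What moves?

A: The step drawn here, read from left to right, is a [1,5] sigmatropic shift of hydrogen from a methyl group, cis to the imine carbon and facing the lone pair of nitrogen, to the nitrogen of a 1-azadiene, giving a dienamine.

B: Which bonds change in the drawing?

A: H5-C5 breaks and H5-N9 forms. C2-N9 drops to a single bond, C4-C2 rises to a double bond, C1-C4 drops to a single bond and C5-C1 rises to a double bond.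

B: What would a blind forecaster expect from these structures alone?

A: The forecaster reasoned that the barrier should come from partly breaking a strong carbon-hydrogen bond on what it mistook for an unactivated methyl group, though this methyl is in fact allylic. It expected the nitrogen end to be a better hydrogen acceptor than a carbon end because of its lone pair and its electronegativity. The forecaster expected the aryl ring on nitrogen to help a little more through conjugation with that lone pair.

B: And the energy of the product?

A: The forecaster argued that trading a carbon-nitrogen double bond for a carbon-carbon double bond should be unfavorable. It also expected the terminal methylene to be a less substituted alkene than the internal one it replaces. The forecaster thought that the new conjugated diene should work against this, with the nitrogen lone pair donating into it. The forecaster concluded that these effects should nearly cancel and that the step should be mildly uphill.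

B: Which energy do we quote?

A: What follows is electronic energy at ωB97M-V/def2-TZVP on geometries from B3LYP-D3(BJ)/def2-SVP in the gas phase, with each barrier counted from the reactant at its lowest located minimum, wherever nothing else is named.

B: How high is the saddle point?

A: The step faces a barrier of 30.7 kcal/mol above the reactant at its lowest located minimum, in electronic energy at ωB97M-V/def2-TZVP//B3LYP-D3(BJ)/def2-SVP in the gas phase. The blind forecast of 33.0 kcal/mol for the barrier in electronic energy above the reactant at its lowest located minimum at ωB97M-V/def2-TZVP//B3LYP-D3(BJ)/def2-SVP in the gas phase lies 2.3 kcal/mol over the calculated value.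

B: What happens away from the bare electronic energy?

A: Zero-point energy is the vibrational energy a molecule keeps even in its lowest state. Counting it gives a barrier of 28.0 kcal/mol above the reactant at its lowest located minimum, in electronic energy with zero-point energy at ωB97M-V/def2-TZVP//B3LYP-D3(BJ)/def2-SVP in the gas phase. Next comes a barrier of 27.3 kcal/mol above the reactant at its lowest located minimum, in enthalpy at ωB97M-V/def2-TZVP//B3LYP-D3(BJ)/def2-SVP in the gas phase.

B: And free energy?

A: Here the step shows a barrier of 29.0 kcal/mol above the reactant at its lowest located minimum, in free energy (harmonic, 1 atm) at ωB97M-V/def2-TZVP//B3LYP-D3(BJ)/def2-SVP in the gas phase. Changing the standard state gives a barrier of 29.0 kcal/mol above the reactant at its lowest located minimum, in free energy (harmonic, 1 M) at ωB97M-V/def2-TZVP//B3LYP-D3(BJ)/def2-SVP in the gas phase. The treatment of low modes gives a barrier of 28.9 kcal/mol above the reactant at its lowest located minimum, in free energy (low modes after Grimme, 1 atm) at ωB97M-V/def2-TZVP//B3LYP-D3(BJ)/def2-SVP in the gas phase. Changing the standard state there gives a barrier of 28.9 kcal/mol above the reactant at its lowest located minimum, in free energy (low modes after Grimme, 1 M) at ωB97M-V/def2-TZVP//B3LYP-D3(BJ)/def2-SVP in the gas phase.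

B: What do other levels give on these same geometries?

A: Level after level on the same structures (the saddle point and the minima on both sides, from B3LYP-D3(BJ)/def2-SVP), the barrier in electronic energy above the reactant at its lowest located minimum in the gas phase reads 26.4 kcal/mol at B3LYP-D3(BJ)/def2-SVP, 32.0 kcal/mol at B3LYP/6-31G(d), 30.7 kcal/mol at B3LYP-D3(BJ)/6-31G(d), 31.8 kcal/mol at M06-2X/6-31G(d) and 30.7 kcal/mol at ωB97M-V/def2-TZVP.

B: How large is each shift from the level of the geometries?

A: Going from B3LYP-D3(BJ)/def2-SVP to B3LYP/6-31G(d)//B3LYP-D3(BJ)/def2-SVP, in electronic energy in the gas phase, raises the barrier, counted from the reactant at its lowest located minimum, by 5.6 kcal/mol. Going from B3LYP-D3(BJ)/def2-SVP to B3LYP-D3(BJ)/6-31G(d)//B3LYP-D3(BJ)/def2-SVP, in electronic energy in the gas phase, raises the barrier, counted from the reactant at its lowest located minimum, by 4.3 kcal/mol. Going from B3LYP-D3(BJ)/def2-SVP to M06-2X/6-31G(d)//B3LYP-D3(BJ)/def2-SVP, in electronic energy in the gas phase, raises the barrier, counted from the reactant at its lowest located minimum, by 5.4 kcal/mol.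

B: Where does the step lead?

A: The step has a reaction energy that comes to 2.3 kcal/mol between the reactant and the product, each at its lowest located minimum, in electronic energy at ωB97M-V/def2-TZVP//B3LYP-D3(BJ)/def2-SVP in the gas phase. The blind forecast of 4.0 kcal/mol for the reaction energy in electronic energy between the reactant and the product, each at its lowest located minimum at ωB97M-V/def2-TZVP//B3LYP-D3(BJ)/def2-SVP in the gas phase lies 1.7 kcal/mol over the calculated value and counts as a hit. The path has a reaction energy that comes to 1.0 kcal/mol between the minima at the two ends of the path, in electronic energy at ωB97M-V/def2-TZVP//B3LYP-D3(BJ)/def2-SVP in the gas phase. The same path shows a reaction energy that comes to -0.4 kcal/mol between the minima at the two ends of the path, in electronic energy at B3LYP-D3(BJ)/def2-SVP in the gas phase.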